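In `O=C[C:1]([CH:8]=[CH2:3])=[CH2:4].C1CC1[CH:9]=[S:6]>>O=C[C:1]1=[CH:8][CH2:3][C@H:9](C2CC2)[S:6][CH2:4]1`, two bonds have to form, C3-C9 and C4-S6. In the same step C9-S6 drops to a single bond, C1-C4 drops to a single bond, C3-C8 drops to a single bond, and C8-C1 rises to a double bond. The step drawn here, read from left to right, is a hetero-Diels-Alder reaction of a diene with a thiocarbonyl compound. Partner A is `[CH2:3]=[CH:8][C:1](=[CH2:4])C=O`, which bears C1, C3, C4 and C8, and partner B is `[S:6]=[CH:9]C1CC1`, which bears S6 and C9. On the drawn structures, C1 carries the formyl group, C9 carries the cyclopropyl group, and C3 and C4 are methylene ends. The atoms C1, C8, C3, C9, S6 and C4 end up in a ring of six atoms, which holds the sulfur between C9 and C4.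

The structures leave several questions open. How long are the two new bonds at the saddle point, and which of them has come further? Does the path pause at an intermediate? Which partner gives electrons, and what does it cost to bend each partner into shape? The transition state is exo, and the reacting atoms form a ring of six atoms there. The optimised structure has C3-C9 at 2.48 Å and C4-S6 at 2.27 Å at the transition state. The closed ring has C3-C9 measuring 1.54 Å at the product end of the path and C4-S6 measuring 1.85 Å.

To gauge the progress of each bond: bond orders are Wiberg bond orders in the IAO basis and charges are IAO charges, at B3LYP-D3(BJ)/def2-SVP. The new bonds show a bond order of 0.26 for C3-C9 at the transition state and a bond order of 0.49 for C4-S6. The bonds of the two partners show a bond order of 1.50 for C9-S6, a bond order of 1.38 for C1-C4 and a bond order of 1.27 for C8-C1. Here C3-C9 has covered 26% of the way to its product bond order, and C4-S6 has covered 48% of the way to its product bond order. At the transition state, C3-C9 is less advanced than C4-S6. On average the two forming bonds stand at 37% of their change in bond order at the transition state, and the transition state is early. As for the intermediate, the path runs in one stage.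

Turning to the electrons, the two molecules carry a net charge of -0.02 e on partner A at the transition state and a net charge of 0.02 e on partner B at the transition state. On the orbital side, the gap from the HOMO of partner A to the LUMO of partner B at B3LYP-D3(BJ)/def2-SVP, 5.1 eV, is larger than the gap from the HOMO of partner B to the LUMO of partner A at B3LYP-D3(BJ)/def2-SVP, 3.7 eV.

The energies come next. Here the level is ωB97M-V/def2-TZVP//B3LYP-D3(BJ)/def2-SVP in the gas phase, energies are told in enthalpy and a barrier is measured from the separated molecules, save where something else is named. For the bending of the two partners, the electronic distortion energy of partner B at B3LYP-D3(BJ)/def2-SVP in the gas phase, 4.5 kcal/mol, is smaller than that of partner A, 13.5 kcal/mol. Once distorted, the partners meet with an electronic interaction energy of -14.5 kcal/mol between the two distorted partners at the transition state at B3LYP-D3(BJ)/def2-SVP in the gas phase.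

How high is the barrier, and where does the step end? The calculation gives a barrier of 10.1 kcal/mol in enthalpy above the separated molecules at ωB97M-V/def2-TZVP//B3LYP-D3(BJ)/def2-SVP in the gas phase. The computed step ends with a -42.0 kcal/mol reaction energy in enthalpy between the separate, relaxed molecules of the two sides at ωB97M-V/def2-TZVP//B3LYP-D3(BJ)/def2-SVP in the gas phase.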